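Start with the groups on and next to the reacting atoms of this reaction as drawn: `O=[c:3]1[o:7][n:2][c:9]([CH2:1]c2ccc(-c3ccccc3F)cc2)[o:8]1>>O=[C:3]=[O:7].Fc1ccccc1-c1ccc([CH2:1][N:2]=[C:9]=[O:8])cc1`. The step drawn here, read from left to right, is a loss of carbon dioxide from a dioxazolone to an isocyanate (the Lossen type).

What do you see on the left? You see one molecule, with a five-membered ring built from C3, O7, N2, C9 and O8. Read it round: C3 is bonded to the ring oxygens O7 and O8, O7 is bonded to the ring nitrogen N2, N2 is bonded to C9, and C9 is bonded to O8. C3 also carries a carbonyl oxygen outside the ring. So the ring holds two oxygens and one nitrogen, and N2 and O7 are directly bonded to each other.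

What hangs on the ring? One carbon group stands on it, at C9: the methylene carbon C1. C1 bears two hydrogens and a benzene ring. That ring carries, para to C1, a second benzene ring, which has a fluorine ortho to the link between the two rings.

Which bonds change? Three bonds break: C1-C9, N2-O7 and C3-O8. One bond forms: C1-N2. C9-O8 rises to a double bond, and O7-C3 rises to a double bond.

What do you hold on the right? You hold two molecules, and the five-membered ring is gone. C3 now bears O7 and its carbonyl oxygen, each by a double bond: that is the carbon dioxide. In the other molecule, C1 bears N2 in place of C9, and C9 bears N2 and O8, each by a double bond. The two benzene rings and the fluorine stand unchanged on both sides.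

Both barriers count from the reactant at its lowest located minimum, at B3LYP-D3(BJ)/def2-SVP in the gas phase, with geometries and harmonic frequencies of that level; in this class one molecule passes through the saddle point. Zero-point energy is what a molecule's vibrations keep at absolute zero; a barrier takes in its change from starting point to saddle point. 37.2 kcal/mol in electronic energy, 34.0 kcal/mol with zero-point energy: a correction of -3.2 kcal/mol. 233 reactions counted for the class: a median correction of -3.2 kcal/mol, four in five between -3.3 kcal/mol and -3.0 kcal/mol. Taking 3.2 kcal/mol off the electronic barrier of each of these reactions gave the one with zero-point energy to within 0.2 kcal/mol in at least four cases in five: the margin to keep. Here: 37.2 kcal/mol less 3.2 kcal/mol leaves 34.0 kcal/mol, against 34.0 kcal/mol computed: 0.0 kcal/mol apart, inside the margin.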